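`Cl[C:9]#[N+:8][O-:1].CS[CH:7]=[CH2:6]>>CS[C@H:7]1[O:1][N:8]=[C:9](Cl)[CH2:6]1`

`CC[C:9]#[N+:8][O-:1].CS[CH:7]=[CH2:6]>>CC[C:9]1=[N:8][O:1][C@@H:7](SC)[CH2:6]1`

The two reactions shown share their class: either one, taken from left to right as drawn, is a 1,3-dipolar cycloaddition of a nitrile oxide to an alkene.

The single change between the two reactions is the group on C9: a chlorine atom in the chloro member, an ethyl group in the ethyl member. The left-hand side of each member holds two molecules: a nitrile oxide with the chain C9, N8, O1, bearing a formal positive charge on N8 and a formal negative charge on O1, and an alkene with a methylthio group on C7. The right-hand side holds one uncharged molecule, a five-membered ring of O1, N8, C9, C6 and C7. In both members the new bonds are C9-C6 and O1-C7, C9-N8 drops to a double bond, and C6-C7 drops to a single bond. The changed group sits directly on C9, an atom whose bonds change, on both sides of each reaction.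

Only the medium changes; the reaction energies stay electronic and at B3LYP-D3(BJ)/def2-SVP; a reaction energy is, for both members, the difference between the separate, relaxed molecules of the two sides, left-hand side subtracted from right-hand side; structures are not part of the comparison: reactants and products are the gas-phase ones in both media; two reaction energies within 1.0 kcal/mol of each other are too close to call; otherwise the more negative one is named as the lower.

Taken in the gas phase, the reaction energy is -54.7 kcal/mol in the chloro member's case and -44.6 kcal/mol in the ethyl member's: the chloro member is lower in reaction energy by 10.1 kcal/mol.

In a conductor-like polarizable continuum model of toluene the reaction energy of the chloro member is -54.9 kcal/mol and that of the ethyl member -44.2 kcal/mol; the chloro member's reaction energy is the lower of the two, by 10.7 kcal/mol.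

The difference, the ethyl member's reaction energy less the chloro member's, is what a formal exchange would cost or give: the ethyl member's reaction forwards together with the chloro member's backwards.

As the medium changes, the chloro member's reaction energy shifts by -0.2 kcal/mol, the ethyl member's by +0.4 kcal/mol: the difference goes from +10.1 kcal/mol to +10.7 kcal/mol, a change of 0.6 kcal/mol.

Within the class (865 counted pairs from 961 reactions), one reaction energy shifts by 0.4 kcal/mol and a pair's difference by 0.3 kcal/mol (median sizes); in eight pairs out of ten the difference changes by 0.7 kcal/mol at most; 624 pairs can be ranked in the gas phase, and in the conductor-like model of toluene the ranking is unchanged in 589, reversed in none and lost, as too close, in 35; this pair is part of that count.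

If a further pair from the class is to be judged, take the difference as it stands in the gas phase and use that value in the conductor-like model of toluene: eight pairs out of ten stay within 0.7 kcal/mol; the ranking is kept in 589 of 624 ranked pairs; the 0.3 kcal/mol of a difference compares with 0.4 kcal/mol for a reaction energy on its own: larger, though not double; the counts compare one setting with the other and give no verdict on the continuum model.

This pair's own difference changes by 0.6 kcal/mol between the two settings, within the rule's 0.7 kcal/mol; and the chloro member keeps the lower reaction energy from the gas phase to the conductor-like model of toluene.

How often such an estimate holds was counted on some computed cases of the class; for further cases it may hold less often.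

With the geometries unchanged, a better level, ωB97M-V/def2-TZVP, gives gas-phase reaction energies of -62.1 kcal/mol for the chloro member and -50.8 kcal/mol for the ethyl member.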